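`C1C[N+:4]([O-:2])=[CH:7]C1.C/[CH:3]=[N:8]/C`

The ring of atoms in which the bonds change has five members at the saddle point, C7, N4 and O2 of one molecule and C3 and N8 of the other, in this reaction: `C1C[N+:4]([O-:2])=[CH:7]C1.C/[CH:3]=[N:8]/C>>C[C@@H:3]1[C@@H:7]2CCC[N:4]2[O:2][N:8]1C`.

As drawn, from left to right, this step is a 1,3-dipolar cycloaddition of a nitrone to an imine. This way round is one of two ways in which these two partners could add; calculation alone does not settle which way such partners take in an experiment.

What are the two molecules? The nitrone `[O-:2][N+:4]1=[CH:7]CCC1` is a ring of five atoms: N4, C7 and three methylene groups. N4 carries a positive formal charge and O2 a negative one. N4 is double-bonded to C7, which bears one hydrogen. The imine `C/[CH:3]=[N:8]/C` is an open chain: C3 bears a methyl group and a hydrogen, N8 bears a methyl group, and C3 is double-bonded to N8.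

Which bonds change? Two bonds form, C7-C3 and O2-N8. C7-N4 drops to a single bond, and C3-N8 drops to a single bond.

What is new in the product `C[C@@H:3]1[C@@H:7]2CCC[N:4]2[O:2][N:8]1C`? A new ring runs through C3, C7, N4, O2 and N8, fused to the nitrone's ring at C7-N4. N4 and O2 carry no formal charge there, and C3 and C7 are now stereocentres.

What shape does the saddle point have? It is endo: the methyl group on C3 points to the side of N4.

Both barriers count from the separated molecules, at B3LYP-D3(BJ)/def2-SVP in the gas phase, with geometries and harmonic frequencies of that level; in this class two molecules meet at the saddle point.

No vibration is ever at rest; what all of them keep at absolute zero is the zero-point energy, and its change enters the barrier.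

This step's barrier is 19.8 kcal/mol in electronic energy and 21.7 kcal/mol with zero-point energy: a correction of +1.9 kcal/mol.

The median of the corrections over 65 counted steps of this class is +2.0 kcal/mol; between +1.6 kcal/mol and +2.2 kcal/mol lie four of five; the step told here lies inside that range.

A margin of 0.4 kcal/mol around the electronic barrier plus 2.0 kcal/mol took in at least four in five of these steps: keep it for a further step.

The rule's answer for this step is 21.8 kcal/mol, the calculated barrier 21.7 kcal/mol; they part by 0.1 kcal/mol: inside the margin.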